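`C1CO[B:4]([CH2:7][CH:8]=[CH2:6])O1.N#C[C:5](C#N)=[O:2]`

Look at what sits on the reacting atoms. Boron B4 in `[CH2:6]=[CH:8][CH2:7][B:4]1OCCO1` carries two ring oxygens and a carbon chain, and that chain runs from C7 through C8 to the methylene end C6. The carbonyl carbon C5 in `N#C[C:5](=[O:2])C#N` carries two cyano groups, and its oxygen is O2. You can write the step as drawn: `C1CO[B:4]([CH2:7][CH:8]=[CH2:6])O1.N#C[C:5](C#N)=[O:2]>>N#C[C:5](C#N)([CH2:6][CH:8]=[CH2:7])[O:2][B:4]1OCCO1`. As drawn, from left to right, this step is an allylboration of a ketone with two like groups, in which the allyl group passes to the carbonyl carbon over a ring of six as boron passes to oxygen, giving a boron alkoxide.

Which bonds must change? C6-C5 forms, B4-O2 forms and C7-B4 breaks. On the drawing, C8-C7 rises to a double bond, C6-C8 drops to a single bond and O2-C5 drops to a single bond.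

What would you expect from these structures alone? The forecaster reasoned that the two cyano groups would make C5 extremely electron-poor and the carbonyl very reactive. It argued that such a ketone would make up for a boron whose ring oxygens should temper its Lewis acidity. The forecaster expected a strongly exothermic step, with a strong boron-oxygen bond and a new carbon-carbon bond in place of a weak boron-carbon bond. That should set the height of the barrier above the complex and should put the transition state early. The forecaster expected O2 to reach B4 first as the complex tightens, with C6-C5 coming behind. It pictured these motions as coupled through the ring, so it expected one stage with a single barrier and no intermediate.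

Now walk along the path. What follows is electronic energy at B3LYP-D3(BJ)/def2-SVP in the gas phase wherever nothing else is named, with each barrier counted from the complex of the two partners. The bond orders are of Wiberg's kind, in the IAO basis. Keep your eye on the three drawn bonds C6-C5, B4-O2 and C7-B4: at 25% of the stretch of the path in which the bonds change the electronic energy at B3LYP-D3(BJ)/def2-SVP in the gas phase is 8.8 kcal/mol above the complex of the two partners, with C6-C5 at 2.60 Å (bond order 0.12), B4-O2 at 1.88 Å (0.34), C7-B4 at 1.63 Å (0.83).

Where does the transition state lie? The transition state comes at 37% of the stretch of the path in which the bonds change. The blind forecast that the transition state would be early holds: the three forming and breaking bonds have made 30% of their change in bond order at the transition state, on average: by that measure (under 40% early, over 60% late) it is early; where it lies on the way, in per cent of the stretch, is another measure. At the transition state the reacting atoms form a ring of six atoms, in the chair shape.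

How high is that point? One answer is a barrier of 14.2 kcal/mol in electronic energy above the complex of the two partners at ωB97M-V/def2-TZVP//B3LYP-D3(BJ)/def2-SVP in the gas phase. The path's own barrier is a barrier of 10.0 kcal/mol in electronic energy above the complex of the two partners at B3LYP-D3(BJ)/def2-SVP in the gas phase. The blind forecast of 8.0 kcal/mol for the barrier in electronic energy above the complex of the two partners at B3LYP-D3(BJ)/def2-SVP in the gas phase lies 2.0 kcal/mol under the calculated value and counts as a hit.

Do the bonds change together or one after the other? The blind forecast that B4-O2 would change before C6-C5 along the path has the numbers leaning in its favour: they put B4-O2 ahead, though not by enough on every measure for a firm call. Taken bond by bond, B4-O2 is half changed at 38% of the stretch of the path in which the bonds change. For the other two, C6-C5 is half changed at 57% of that stretch, and C7-B4 is half changed at 57% of that stretch. At the transition state, C7-B4 and C6-C5 are about equally far along, and B4-O2 is further along than C7-B4 at the transition state. On the count of stages, the blind forecast that the path would run in one stage holds: the path runs in one stage.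

Past the barrier, look again at C6-C5 and C7-B4: at 76% of the stretch of the path in which the bonds change the electronic energy at B3LYP-D3(BJ)/def2-SVP in the gas phase is 8.9 kcal/mol below the complex of the two partners, with C6-C5 at 1.75 Å (bond order 0.79), B4-O2 at 1.43 Å (0.93), C7-B4 at 2.07 Å (0.26). At 76% of that stretch the path is not yet at its end: the energy there lies 25.5 kcal/mol above the minimum at the product end of the path. The step has a reaction energy of -34.4 kcal/mol in electronic energy between the minima at the two ends of the path at B3LYP-D3(BJ)/def2-SVP in the gas phase.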